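A: Here is the drawing: `O=C1Nc2c(/C1=C/c1[nH]c[c:3]([NH:6][C:5]([C@@H:8]3[CH2:7]CC[NH:2]3)=[O:1])c1C)cc(cc2)F`. Start at the fluorine. It sits on a benzene ring fused to a lactam, and an exocyclic alkene leads from that lactam to a pyrrole. On the pyrrole a methyl group stands beside C3, and C3 holds N6, which bears H6 and joins the carbonyl carbon C5. Past C5 comes C8, a ring carbon of the pyrrolidine, bonded to its nitrogen N2 and to C7.

B: The moving part is C5-N6. No bond forms or breaks: this is a rotation around the carbon-nitrogen bond in an N-aryl amide.

A: Where do the numbers come from?

B: The neural network potential OrbMol v2 yielded energies and coordinates.

A: The forecaster read C5-N6 as an amide bond whose turning broke the overlap between the lone pair on N6 and the carbonyl. It took the start for a comfortable secondary amide, with H6 leaning towards N2 in a weak contact and the pyrrole hydrogen beside C3 touching O1. It judged that the end gave up that contact and pressed the pyrrole against the pyrrolidine, though the methyl group had already pushed the pyrrole out of plane and left it free to twist, and it placed the end above the start. It held that an electron-rich pyrrole competed only weakly for the lone pair, which kept the amide nearly normal, and that the gas phase, with nothing to stabilise the polar start, left a moderate barrier. At the saddle point it pictured N6 turning pyramidal and C5-N6 stretching towards a single bond.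

B: The scale is gas-phase electronic energy, from the starting form. The computation shows a barrier of 22.1 kcal/mol. A single starting conformer stands behind the barrier. On the barrier the forecaster named 16.5 kcal/mol, which is 5.6 kcal/mol too low.

A: And the end form?

B: Counted from the start, the final form is 5.5 kcal/mol higher. For end minus start the guess stood at 4.5 kcal/mol, 1.0 kcal/mol too low. The end form faces a return barrier of 16.6 kcal/mol.

A: What happens at the nitrogen?

B: The angle sum at N6 is 360° in the form it leaves, about 330° at the transition state and 359° in the form it reaches. C5-N6 goes from 1.35 Å in the form it leaves to 1.45 Å in the transition state and to 1.37 Å in the form it reaches. The guess for the axis at the transition state, 1.44 Å, came out 0.01 Å too short.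

A: What was the source trained on?

B: The potential was trained to match ωB97M-V with def2-TZVPD.

A: Which groups go where?

B: The side of O1 is held by C3 in the form it leaves and by H6 in the form it reaches. The torsion O1-C5-N6-H6 is about 180° in the form it leaves, 65° at the transition state and about 5° in the form it reaches. The dihedral angle O1-C5-N6-C3 reads -56° at the saddle point, against about 0° in the form it leaves and about 170° in the form it reaches. At the saddle point both groups on N6 lean toward O1, one on each face of the carbonyl plane.

A: And the contact from H6 to N2?

B: H6···N2 comes to 3.7 Å at the transition state, against 2.1 Å in the form it leaves and 3.9 Å in the form it reaches.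

A: What else moves?

B: C3-N6 turns as well on the way. A turn about C5-C8 comes with the motion. In the form it leaves the dihedral angle N6-C5-C8-C7 is about 115°, at the transition state 66°, in the form it reaches about -160°. C5-C8 runs from 1.52 Å in the form it leaves to 1.51 Å at the transition state and to 1.53 Å in the form it reaches.

A: Which route over the top does this describe?

B: Only one of the two paths over the top was calculated.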